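Start with what is drawn. The nitrone `c1ccc([N+:4](=[CH2:7])[O-:3])cc1` carries the phenyl ring on N4, O3 is also attached to N4, and C7 is a bare methylene end. The alkene `C/[CH:2]=[CH:6]\[N+](=O)[O-]` carries the nitro group on C6 and the methyl group on C2. Joining the two partners closes a ring of five atoms, and the ends can meet in two ways.

One way forms C7-C6 and O3-C2: `c1ccc([N+:4](=[CH2:7])[O-:3])cc1.C/[CH:2]=[CH:6]\[N+](=O)[O-]>>C[C@H:2]1[O:3][N:4](c2ccccc2)[CH2:7][C@H:6]1[N+](=O)[O-]`. This is the nitro-bearing carbon at carbon. The other way forms C7-C2 and O3-C6: `c1ccc([N+:4](=[CH2:7])[O-:3])cc1.C/[CH:2]=[CH:6]\[N+](=O)[O-]>>C[C@H:2]1[CH2:7][N:4](c2ccccc2)[O:3][C@H:6]1[N+](=O)[O-]`. This is the nitro-bearing carbon at oxygen. Each way has an exo path and an endo path, with the same bonds made in both. On all four paths C7-N4 drops to a single bond, and C6-C2 drops to a single bond.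

What could be guessed from the structures alone? The forecaster reasoned that the nitro group would polarise the alkene. It reasoned that C2 should carry the largest share of the accepting orbital. It thought that O3 would be the electron-rich end of the nitrone and that C7 would be the electrophilic end. The forecaster expected that O3 would pair with C2 and that C7 would pair with C6. The forecaster argued that the opposite pairing would join mismatched ends and would force C7 onto the methyl-bearing carbon. The forecaster judged that an endo nitro group on the carbon paths would face no real penalty at the unsubstituted C7 and would gain contact with the developing charge. The forecaster reasoned that on the oxygen paths the endo nitro group would be pushed toward the phenyl group on N4 and that the exo one would stay away from it. The forecaster expected that the barriers would rise from the endo path at carbon through the exo path at carbon and the exo path at oxygen to the endo path at oxygen.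

The level is ωB97M-V/def2-TZVP//B3LYP-D3(BJ)/def2-SVP in the gas phase, the energies are given in electronic energy and a barrier is counted from the separated molecules, unless something else is named. The blind forecast that the barriers would rise in the order the endo nitro-bearing carbon at carbon path, the exo nitro-bearing carbon at carbon path, the exo nitro-bearing carbon at oxygen path and the endo nitro-bearing carbon at oxygen path does not hold: in rising order of the barrier in electronic energy above the separated molecules at ωB97M-V/def2-TZVP//B3LYP-D3(BJ)/def2-SVP in the gas phase: the exo nitro-bearing carbon at carbon path, 3.0 kcal/mol; the endo nitro-bearing carbon at carbon path, 4.9 kcal/mol; the exo nitro-bearing carbon at oxygen path, 7.3 kcal/mol, and the endo nitro-bearing carbon at oxygen path, 8.0 kcal/mol, about the same.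

Next, the saddle points, one at a time. At each of them the reacting atoms form a ring of five atoms. Bond orders are Wiberg bond orders in the IAO basis, at B3LYP-D3(BJ)/def2-SVP.

The exo nitro-bearing carbon at carbon path shows C7-C6 at 2.26 Å and O3-C2 at 2.02 Å at the transition state of the exo nitro-bearing carbon at carbon path. C7-C6 has covered 31% of the way to its product bond order, and O3-C2 has covered 39% of the way to its product bond order.

Now the other pairing of ends. The optimised structure of the exo nitro-bearing carbon at oxygen path has C7-C2 at 2.08 Å and O3-C6 at 2.28 Å at the transition state of the exo nitro-bearing carbon at oxygen path. C7-C2 has covered 44% of the way to its product bond order, and O3-C6 has covered 23% of the way to its product bond order. At the transition state of the exo nitro-bearing carbon at oxygen path, C7-C2 is further along than O3-C6.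

Back to the original pairing, this time endo. The endo nitro-bearing carbon at carbon path shows C7-C6 at 2.25 Å and O3-C2 at 2.02 Å at the transition state of the endo nitro-bearing carbon at carbon path. C7-C6 has covered 32% of the way to its product bond order, and O3-C2 has covered 40% of the way to its product bond order.

The remaining saddle point belongs to the endo nitro-bearing carbon at oxygen path, with C7-C2 at 2.05 Å and O3-C6 at 2.23 Å at the transition state of the endo nitro-bearing carbon at oxygen path. C7-C2 has covered 47% of the way to its product bond order, and O3-C6 has covered 25% of the way to its product bond order. C7-C2 is further along than O3-C6 at the transition state of the endo nitro-bearing carbon at oxygen path.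

Now the two paths that share their bonds at carbon. The exo nitro-bearing carbon at carbon path is favoured over the endo nitro-bearing carbon at carbon path, of the paths computed: the barrier in electronic energy above the separated molecules at ωB97M-V/def2-TZVP//B3LYP-D3(BJ)/def2-SVP in the gas phase of the exo nitro-bearing carbon at carbon path lies 1.9 kcal/mol below that of the endo nitro-bearing carbon at carbon path.

Across the two pairings of ends, the barrier in electronic energy above the separated molecules at ωB97M-V/def2-TZVP//B3LYP-D3(BJ)/def2-SVP in the gas phase of the exo nitro-bearing carbon at carbon path lies 4.3 kcal/mol below that of the exo nitro-bearing carbon at oxygen path. The series spans a range of 5.0 kcal/mol between the lowest and the highest value of the barrier in electronic energy above the separated molecules at ωB97M-V/def2-TZVP//B3LYP-D3(BJ)/def2-SVP in the gas phase in the series.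

How far along are these saddle points on the whole? The transition state is early in all four paths.

Then the products. In rising order of the reaction energy in electronic energy between the separate, relaxed molecules of the two sides at ωB97M-V/def2-TZVP//B3LYP-D3(BJ)/def2-SVP in the gas phase: the endo nitro-bearing carbon at oxygen path, -42.2 kcal/mol, and the exo nitro-bearing carbon at oxygen path, -42.2 kcal/mol, and the exo nitro-bearing carbon at carbon path, -41.7 kcal/mol, about the same; the endo nitro-bearing carbon at carbon path, -39.3 kcal/mol.

Last, for comparison, the two carbon paths have a barrier of -2.3 kcal/mol in electronic energy above the separated molecules at B3LYP-D3(BJ)/def2-SVP in the gas phase on the exo nitro-bearing carbon at carbon path and a barrier of -1.0 kcal/mol in electronic energy above the separated molecules at B3LYP-D3(BJ)/def2-SVP in the gas phase on the endo nitro-bearing carbon at carbon path. The two oxygen paths have a barrier of 0.6 kcal/mol in electronic energy above the separated molecules at B3LYP-D3(BJ)/def2-SVP in the gas phase on the exo nitro-bearing carbon at oxygen path and a barrier of 0.5 kcal/mol in electronic energy above the separated molecules at B3LYP-D3(BJ)/def2-SVP in the gas phase on the endo nitro-bearing carbon at oxygen path.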